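In `CC/[CH:3]=[N+:7](/C)[O-:6]`, C3 carries an ethyl group and one hydrogen and is double-bonded to N7. N7 carries a methyl group and a formal positive charge, and its other neighbour, O6, carries a formal negative charge. In `CN(C)[C:5]#[N:8]`, C5 carries a dimethylamino group and is triple-bonded to N8, which has no further substituent. The two molecules meet in this step: `CC/[CH:3]=[N+:7](/C)[O-:6].CN(C)[C:5]#[N:8]>>CC[C@@H:3]1[N:7](C)[O:6][C:5](N(C)C)=[N:8]1`.

As drawn, from left to right, this step is a 1,3-dipolar cycloaddition of a nitrone to a cyano group.

Reading the two sides of the arrow, C3-N8 and O6-C5 are new bonds. C3, N7, O6, C5 and N8 make up a ring of five atoms in the product. C3-N7 drops to a single bond, and the triple bond between C5 and N8 is drawn as a double bond on the right. How high is the barrier on the way there? From which point is it counted? How does the number change with the method and with the surrounding medium? Where does the step end?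

Start with the height. The level is ωB97M-V/def2-TZVP//B3LYP-D3(BJ)/def2-SVP in the gas phase, the energies are given in electronic energy and a barrier is counted from the separated molecules, unless something else is named. The climb to the saddle point comes out as a barrier of 10.2 kcal/mol above the separated molecules, in electronic energy at ωB97M-V/def2-TZVP//B3LYP-D3(BJ)/def2-SVP in the gas phase.

Where else can the count begin? The two partners also sit together in a complex, the minimum at the reactant end of the path. From that minimum the calculation arrives at a barrier of 18.5 kcal/mol above the complex of the two partners, in electronic energy at ωB97M-V/def2-TZVP//B3LYP-D3(BJ)/def2-SVP in the gas phase.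

How far apart do the two starting points lie with the method used for the geometries? Counted from the complex of the two partners the barrier in electronic energy at B3LYP-D3(BJ)/def2-SVP in the gas phase is 10.7 kcal/mol higher than counted from the separated molecules. The depth of the complex is no sharp number here: in a double-zeta basis close partners borrow each other's basis functions, and that lowers both the complex and the transition state by a few kcal/mol against the separated molecules.

What happens to the height when the method changes and the structures stay as they are? Each method now works on one and the same set of geometries. The barrier in electronic energy above the separated molecules in the gas phase, always with the saddle point and the minima on both sides as optimised at B3LYP-D3(BJ)/def2-SVP, comes to 6.2 kcal/mol at B3LYP-D3(BJ)/def2-SVP, 11.5 kcal/mol at B3LYP-D3(BJ)/def2-TZVP, 10.6 kcal/mol at M06-2X/6-311+G(d,p), 4.9 kcal/mol at PBE0-D3(BJ)/def2-SVP and 10.2 kcal/mol at ωB97M-V/def2-TZVP.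

How far does each method stand from the one that made the geometries? With B3LYP-D3(BJ)/def2-SVP as the reference, B3LYP-D3(BJ)/def2-TZVP//B3LYP-D3(BJ)/def2-SVP gives a barrier, counted from the separated molecules, that is 5.3 kcal/mol higher, in electronic energy in the gas phase. Next, with B3LYP-D3(BJ)/def2-SVP as the reference, M06-2X/6-311+G(d,p)//B3LYP-D3(BJ)/def2-SVP gives a barrier, counted from the separated molecules, that is 4.4 kcal/mol higher, in electronic energy in the gas phase. Finally, with B3LYP-D3(BJ)/def2-SVP as the reference, PBE0-D3(BJ)/def2-SVP//B3LYP-D3(BJ)/def2-SVP gives a barrier, counted from the separated molecules, that is 1.3 kcal/mol lower, in electronic energy in the gas phase.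

What does a surrounding medium do to the barrier? Four continuum media answer this, two for each of two solvents. The barrier, counted from the separated molecules, rises by 6.6 kcal/mol on the way from the gas phase into a conductor-like polarizable continuum model of acetonitrile, at B3LYP-D3(BJ)/def2-SVP, in electronic energy, and the barrier, counted from the separated molecules, rises by 7.2 kcal/mol on the way from the gas phase into the SMD (solvation model based on density) continuum model of acetonitrile, at B3LYP-D3(BJ)/def2-SVP, in electronic energy. In the other solvent, the barrier, counted from the separated molecules, rises by 3.5 kcal/mol on the way from the gas phase into a conductor-like polarizable continuum model of toluene, at B3LYP-D3(BJ)/def2-SVP, in electronic energy, and the barrier, counted from the separated molecules, rises by 4.9 kcal/mol on the way from the gas phase into the SMD (solvation model based on density) continuum model of toluene, at B3LYP-D3(BJ)/def2-SVP, in electronic energy.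

Where does the step lead? It ends in `CC[C@H:3]1[N:8]=[C:5](N(C)C)[O:6][N:7]1C`, with the ethyl group on the ring carbon C3 and the dimethylamino group on C5. The step has a reaction energy that comes to -25.2 kcal/mol between the minima at the two ends of the path, in electronic energy at B3LYP-D3(BJ)/def2-SVP in the gas phase. It also has a reaction energy that comes to -28.9 kcal/mol between the minima at the two ends of the path, in electronic energy at ωB97M-V/def2-TZVP//B3LYP-D3(BJ)/def2-SVP in the gas phase.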